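`C[S@:8](=[O:5])[C:4]1(CC#N)CCCCC[CH2:1]1`

On the left side of this drawing, two groups sit on C4, a methylsulfinyl group attached through S8 and a cyanomethyl arm, and the ring neighbour C1 is a plain methylene holding H1: `C[S@:8](=[O:5])[C:4]1(CC#N)CCCCC[CH2:1]1>>C[S:8][OH:5].N#CC[C:4]1=[CH:1]CCCCC1`. As drawn, from left to right, this step is a sulfoxide syn elimination.

The starting material is one molecule, a sulfoxide built on a seven-membered carbon ring. In the cyanomethyl arm, a methylene stands between C4 and the cyano group. C4 carries no hydrogen, and the hydrogen that ends up on oxygen has to come from a neighbouring carbon, in the ring or in the arm. C4 has a methylene on each side in the ring, and the drawing takes H1 from C1. S8 is drawn with a defined configuration on the left.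

The right side holds two molecules. One is methanesulfenic acid, with the former H1 now on O5. The other is a cycloheptene, with the cyanomethyl arm on C4 of its double bond and one hydrogen left on C1.

Counting bonds, H1-O5 forms, and it is the one new bond between atoms. Two bonds are gone: H1-C1 breaks and C4-S8 breaks. C1-C4, a single bond on the left, rises to a double bond on the right. The sulfur-oxygen bond is drawn double in the sulfoxide and single in the acid, where the configuration mark on sulfur is gone.

Throughout this class one molecule becomes two; a single level serves throughout, B3LYP-D3(BJ)/def2-SVP in the gas phase, for geometries and harmonic frequencies too; both reaction energies are taken between the separate, relaxed molecules of the two sides, the reactant side's energy being taken off the product side's. This step's reaction energy is 9.4 kcal/mol in electronic energy and 6.7 kcal/mol with zero-point energy: a correction of -2.7 kcal/mol. The correction is a change in zero-point energy, the energy that every vibration keeps even at absolute zero: where one molecule splits, some of its vibrations turn into translation and rotation of the two parts, which takes from the product side's zero-point energy. Over 8,900 computed steps of every class in which one molecule becomes two (up to 27 non-hydrogen atoms), the median correction is -3.7 kcal/mol, four in five from -5.0 kcal/mol to -2.4 kcal/mol; a step of an unknown class can go by the rule by the count of molecules: take 3.7 kcal/mol off its electronic reaction energy, with a margin of 1.3 kcal/mol. Within the class, over 127 counted steps, the correction has its median at -2.9 kcal/mol; -3.2 kcal/mol to -2.5 kcal/mol holds four of five; this step lies inside that range. The class's rule gives a further step's reaction energy with zero-point energy as its electronic reaction energy less 2.9 kcal/mol, and its margin is 0.4 kcal/mol, and at least four in five of the counted corrections lie that near the median; such a margin covers the correction alone and says nothing of how accurate either reaction energy is. This step by the count of molecules: 5.7 kcal/mol, against 6.7 kcal/mol from the calculation, a gap of 1.0 kcal/mol, inside the count's margin of 1.3 kcal/mol. By the class's rule the estimate is 9.4 kcal/mol less 2.9 kcal/mol, or 6.5 kcal/mol: a gap of 0.2 kcal/mol to the computed 6.7 kcal/mol, inside that rule's margin of 0.4 kcal/mol; here the class's rule comes nearer.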